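Take the structures as drawn first: `CO/[CH:9]=[CH:8]/COC/[CH:2]=[C:4](\F)[CH:7]=[CH2:1]>>CO[C@@H:9]1[CH2:1][CH:7]=[C:4](F)[C@@H:2]2COC[C@H:8]21`. A methoxy group sits on C9, and a fluorine sits on C4, next to C2. A chain of methylene, oxygen and methylene ties C8 to C2, so the two reacting parts belong to one molecule. C1 is a bare methylene end. Two bonds must form, C1-C9 and C2-C8. C1-C7, C4-C2 and C9-C8 drop to single bonds, and C7-C4 rises to a double bond. The product as drawn carries two fused rings, one of six atoms and one of five.

The step drawn here, read from left to right, is an intramolecular Diels-Alder reaction.

A careful reader will ask what a single barrier for this step is worth. Counted from which point? Computed at which level? In which medium? These terms have to be fixed before a number can mean anything.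

What follows is electronic energy at ωB97M-V/def2-TZVP on geometries from B3LYP-D3(BJ)/def2-SVP in the gas phase, with each barrier counted from the reactant at its lowest located minimum, wherever nothing else is named.

How high, then, is the saddle point, the structure with the trans ring fusion? The step has to cross a barrier of 35.2 kcal/mol above the reactant at its lowest located minimum, in electronic energy at ωB97M-V/def2-TZVP//B3LYP-D3(BJ)/def2-SVP in the gas phase.

Does the starting point of the count make a difference? The calculation also gives a barrier of 33.8 kcal/mol above the minimum at the reactant end of the path, in electronic energy at ωB97M-V/def2-TZVP//B3LYP-D3(BJ)/def2-SVP in the gas phase.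

Next comes the level of theory. What happens when the structures stay as they are and only the method of the energy changes? Across the methods compared, the barrier in electronic energy above the reactant at its lowest located minimum in the gas phase, always with the saddle point and the minima on both sides as optimised at B3LYP-D3(BJ)/def2-SVP, comes to 30.5 kcal/mol at B3LYP-D3(BJ)/def2-SVP, 34.0 kcal/mol at M06-2X/6-311+G(d,p), 27.8 kcal/mol at PBE0-D3(BJ)/def2-SVP, 29.3 kcal/mol at PBE0-D3(BJ)/def2-TZVP and 35.2 kcal/mol at ωB97M-V/def2-TZVP.

How far does each stand from the level of the geometries? One comparison runs as follows: with B3LYP-D3(BJ)/def2-SVP as the reference, M06-2X/6-311+G(d,p)//B3LYP-D3(BJ)/def2-SVP gives a barrier, counted from the reactant at its lowest located minimum, that is 3.5 kcal/mol higher, in electronic energy in the gas phase. A second pair of energies comes from one functional with two basis sets. For the first of these, with B3LYP-D3(BJ)/def2-SVP as the reference, PBE0-D3(BJ)/def2-SVP//B3LYP-D3(BJ)/def2-SVP gives a barrier, counted from the reactant at its lowest located minimum, that is 2.7 kcal/mol lower, in electronic energy in the gas phase. For the second, with B3LYP-D3(BJ)/def2-SVP as the reference, PBE0-D3(BJ)/def2-TZVP//B3LYP-D3(BJ)/def2-SVP gives a barrier, counted from the reactant at its lowest located minimum, that is 1.2 kcal/mol lower, in electronic energy in the gas phase.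

What remains to be asked about the medium? Two continuum models and two solvents give four answers. For the first solvent, at B3LYP-D3(BJ)/def2-SVP, in electronic energy, a conductor-like polarizable continuum model of toluene in place of the gas phase moves the barrier, counted from the reactant at its lowest located minimum, by 0.2 kcal/mol: the two values count as about the same. Likewise, at B3LYP-D3(BJ)/def2-SVP, in electronic energy, the SMD (solvation model based on density) continuum model of toluene in place of the gas phase moves the barrier, counted from the reactant at its lowest located minimum, by 0.2 kcal/mol: the two values count as about the same. For the second solvent, at B3LYP-D3(BJ)/def2-SVP, in electronic energy, a conductor-like polarizable continuum model of acetonitrile in place of the gas phase moves the barrier, counted from the reactant at its lowest located minimum, by 0.4 kcal/mol: the two values count as about the same. Likewise, at B3LYP-D3(BJ)/def2-SVP, in electronic energy, the SMD (solvation model based on density) continuum model of acetonitrile in place of the gas phase moves the barrier, counted from the reactant at its lowest located minimum, by 0.7 kcal/mol: the two values count as about the same.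

Where does the step lead?

The step has a reaction energy of -32.5 kcal/mol between the minima at the two ends of the path, in electronic energy at ωB97M-V/def2-TZVP//B3LYP-D3(BJ)/def2-SVP in the gas phase.

The same path shows a reaction energy of -28.3 kcal/mol between the minima at the two ends of the path, in electronic energy at B3LYP-D3(BJ)/def2-SVP in the gas phase.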